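What could the forecaster see? It had the two structures, the bonds that change, the level and the medium. It had no number of the calculation. I start where it started, with the step as drawn: `[CH4:7].[H]/[N:9]=[CH:4]/[C:1](O)=[C:6]=C>>C=[C:6](/[C:1](O)=[CH:4]\[NH2:9])[CH3:7]`. Partner A is `[CH4:7]`, which bears H7 and C7, and partner B is `[H]/[N:9]=[CH:4]/[C:1](O)=[C:6]=C`, which bears C1, C4, C6 and N9.

I read the drawing before anything else. H7 sits on C7 in partner A, and it ends on N9. C7 ends on C6, the central carbon of the allene unit. So two bonds form, C7-C6 and N9-H7, and one breaks, C7-H7. Along the chain, N9-C4 drops to a single bond, C1-C4 rises to a double bond, and C1-C6 drops to a single bond. The hydroxyl group stays on C1. H7, C7, C6, C1, C4 and N9 make up the ring of six atoms at the transition state.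

Now the forecaster's reasoning, as I retell it. The forecaster reasoned that partner A was the worst possible donor for such a transfer. It reasoned that the bond from C7 to H7 was strong and unpolarised. The forecaster thought that C7 had no lone pair or pi system to stabilise a partly broken bond. It expected the hydroxyl on C1 to make N9 a somewhat better home for the hydrogen. It judged that none of this would offset the cost of stretching that bond. The barrier should then lie below outright homolysis of that bond and above ordinary pericyclic barriers. The forecaster reasoned that bond formation at both ends would trail bond breaking. H7 should sit roughly midway between C7 and N9. C7-H7 should be stretched, and N9-H7 should stay noticeably longer than a formed bond. The forecaster concluded that the transition state would be central.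

I commit to an order of questions: the height, then the lengths, then how far each bond has come. The height needs a convention. Barriers are counted from the complex of the two partners; unless something else is named they are given in electronic energy, in the gas phase, at ωB97M-V/def2-TZVP//B3LYP-D3(BJ)/def2-SVP. The calculation gives a barrier in electronic energy above the complex of the two partners at ωB97M-V/def2-TZVP//B3LYP-D3(BJ)/def2-SVP in the gas phase that comes to 51.4 kcal/mol. The blind forecast of 48.0 kcal/mol for the barrier in electronic energy above the complex of the two partners at ωB97M-V/def2-TZVP//B3LYP-D3(BJ)/def2-SVP in the gas phase was 3.4 kcal/mol too low.

I take the breaking bond next. Partner A brings C7-H7 at 1.10 Å at the reactant end of the path. At the saddle point I get C7-H7 at 1.44 Å at the transition state. The forecast of 1.42 Å for C7-H7 was 0.02 Å too short, which counts as a hit.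

N9-H7 is my next bond. The optimised structure has N9-H7 at 1.25 Å. The forecast of 1.30 Å for N9-H7 was 0.05 Å too long, which counts as a hit. That bond then settles at N9-H7 at 1.01 Å at the product end of the path.

The carbon-carbon bond remains. I find C7-C6 at 2.34 Å at the transition state, then C7-C6 at 1.51 Å at the product end of the path.

Now the electrons. The gap from the HOMO of partner B to the LUMO of partner A at B3LYP-D3(BJ)/def2-SVP, 8.2 eV, is smaller than the gap from the HOMO of partner A to the LUMO of partner B at B3LYP-D3(BJ)/def2-SVP, 9.3 eV. Charge comes next. The charges are IAO charges and the bond orders are of Wiberg's kind, in the IAO basis, at B3LYP-D3(BJ)/def2-SVP. Partner A has given up 0.03 e of charge at the transition state, and partner B has taken up 0.03 e of charge at the transition state. For H7 I get H7 with a charge of 0.15 e at the reactant end of the path, then H7 with a charge of 0.22 e at the transition state. For N9 I get N9 with a charge of -0.41 e at the reactant end of the path, then N9 with a charge of -0.41 e at the transition state.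

On to the bond orders of the ring. The bond order of C7-C6 at the transition state, 0.32, is smaller than that of N9-H7, 0.50. C7-H7 keeps a C7-H7 bond order of 0.39 at the transition state. Along the chain I read an N9-C4 bond order of 1.49, a C1-C4 bond order of 1.32 and a C1-C6 bond order of 1.42.

How far has each bond come? C7-C6 has made 32% of its change in bond order. N9-H7 has made 55% of its change in bond order. C7-H7 has made 59% of its change in bond order. At the transition state, C7-H7 and N9-H7 are about equally far along. I want one figure for the whole event. The three forming and breaking bonds have made 48% of their change in bond order on average at the transition state. I also note a synchronicity of 0.83 at the transition state. The position of the saddle point is my final question. The blind forecast that the transition state would be central holds: the transition state is central.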